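Begin at the reactant end of the path, before any bond has started to change. You are looking at one neutral molecule, the diazo ketone `[N-:6]=[N+:1]=[CH:5][C:8](=O)[CH2:9]Cc1ccc(C(F)(F)F)cc1`, so let us walk along it atom by atom. What stands at its centre? The carbonyl carbon C8. It holds its oxygen by a double bond and has two carbon neighbours, C5 and C9. C5 is the diazo carbon: it bears one hydrogen and is joined to N1, and N1 is joined to the terminal nitrogen N6. As drawn, N1 carries a formal plus charge and N6 a formal minus charge. C9 is a methylene carbon with two hydrogens. Its remaining bond goes to a second, unlabelled methylene, and that carbon holds a phenyl ring with a trifluoromethyl group para to the chain.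

Now look across the arrow, where you find two molecules: dinitrogen, `N#N`, and the ketene `O=C=CCCc1ccc(C(F)(F)F)cc1`. With labels, the whole step reads `O=[C:8]([CH:5]=[N+:1]=[N-:6])[CH2:9]Cc1ccc(C(F)(F)F)cc1>>[N:6]#[N:1].O=[C:8]=[CH:5][CH2:9]Cc1ccc(C(F)(F)F)cc1`. As drawn, from left to right, this step is a Wolff rearrangement.

What has to happen between these two ends? Take the atoms one at a time. C9 starts on C8 and finishes on C5, so C9-C8 breaks and C9-C5 forms. C5-N1 breaks as well, and N1 and N6 leave as dinitrogen. Count them: one bond forms and two break. Two more bonds keep their partners and change their order. C8-C5 rises to a double bond. N1-N6, drawn double on the left, stands triple on the right. And the formal charges? Both are gone on the product side. What stays untouched? The hydrogen on C5, the two hydrogens on C9, the carbon-oxygen double bond and the whole chain beyond C9, ring and trifluoromethyl group included. At the reacting atoms, then, the step bears a hydrogen on C5, an oxygen on C8, and on C9 two hydrogens and the chain to the ring.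

How far a bond has come means the share that it has made of its change in Wiberg bond order between the path's two ends; energies are electronic, at B3LYP-D3(BJ)/def2-SVP, in the gas phase, counted from the minimum at the reactant end of the path. This step's barrier is 43.6 kcal/mol and its reaction energy -21.5 kcal/mol. At the saddle point C9-C5 measures 2.22 Å (bond order 0.18), C9-C8 measures 1.59 Å (bond order 0.80) and C5-N1 measures 2.21 Å (bond order 0.21). 40%: so far, on the mean, the three forming and breaking bonds have come at the saddle point; over 90 steps of the class, computed alike, the median is 40%, and the middle eight tenths run from 39% to 41%: this step lies at that median. Cut in two at their median reaction energy, -23.2 kcal/mol, these steps stand so: the more downhill half has its saddle points at a median of 40%, the other half at 40%: within a point of each other: in this class the two halves do not part; this step is of the less downhill half. Taken class by class, 87 classes computed alike: the classes' saddle points lie at a median of 27% in the third with the most downhill median reaction energies (-107.9 kcal/mol to -31.5 kcal/mol), 39% in the middle third, 51% in the third at the uphill end (-9.5 kcal/mol to +39.7 kcal/mol); this step's class, at -23.2 kcal/mol, belongs to the middle third; for related steps textbooks know this direction, the more downhill the earlier the saddle point, as the Hammond postulate. Within one point of the median of this step's class: there lie eight of ten or more of its steps, and so much a next step of the class has to allow for. On the same geometries the more reliable ωB97M-V/def2-TZVP gives this step a barrier of 33.1 kcal/mol and a reaction energy of -32.0 kcal/mol. At ωB97M-V/def2-TZVP the median reaction energy for this step's class would be about -33 kcal/mol in place of -23.2 kcal/mol.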